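`CC(C)C/[C:8](=[CH:2]/[O:3][C:9](C)=O)[C:4](C)=[O:1]>>CC(C)C/[C:8]([CH:2]=[O:3])=[C:4](\C)[O:1][C:9](C)=O`

`C[C:9](=O)[O:3]/[CH:2]=[C:8](/c1ccccn1)[C:4](C)=[O:1]>>C[C:9](=O)[O:1]/[C:4](C)=[C:8](/c1ccccn1)[CH:2]=[O:3]`

Taken from left to right as drawn, the one reaction is a 1,5-shift of an acyl group between the two oxygens of an enol ester of a 1,3-dicarbonyl compound and so is the other.

One group separates the two reactions: the isobutyl member has an isobutyl group on C8, joined through its methylene carbon, and the 2-pyridyl member has a 2-pyridyl ring there, joined through the ring carbon next to the ring nitrogen. On the left-hand side of each reaction stands an enol acetate: the acetyl carbon C9 is bonded to O3, O3 to the alkene carbon C2, and the other alkene carbon, C8, also holds the ketone carbon C4, whose oxygen is O1. On the right-hand side stands a different enol acetate of the same formula: C9 is bonded to O1, O1 to the alkene carbon C4, and C8 holds the aldehyde carbon C2, whose oxygen is O3. In both members O1-C9 forms and O3-C9 breaks. C2-O3 rises to a double bond, C4-C8 rises to a double bond, O1-C4 drops to a single bond and C8-C2 drops to a single bond. The changed group stands on C8 on both sides, and C8 is the atom shared by C4-C8 and C8-C2, so the group is attached directly to an atom whose bonds change. O1 and O3 are each two bonds from C8, and C9 is three bonds from C8 on either side.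

Which member has the lower, that is the more negative, reaction energy is said only for differences above 1.0 kcal/mol; the structures of reactants and products were optimised once, at B3LYP-D3(BJ)/def2-SVP, and both levels use them; neither the kind of energy nor the medium changes: each number is an electronic reaction energy in the gas phase; for both members the reaction energy is taken between the reactant and the product, each at its lowest located minimum, right-hand side less left-hand side. At B3LYP-D3(BJ)/def2-SVP the reaction energy of the isobutyl member is 3.1 kcal/mol and that of the 2-pyridyl member 3.7 kcal/mol, 0.6 kcal/mol from each other: no lower member is named. At ωB97M-V/def2-TZVP the isobutyl member shows a reaction energy of 3.5 kcal/mol, the 2-pyridyl member one of 1.7 kcal/mol, so that the 2-pyridyl member lies 1.8 kcal/mol lower. The difference, the 2-pyridyl member's reaction energy less the isobutyl member's, is what a formal exchange would cost or give: the 2-pyridyl member's reaction forwards together with the isobutyl member's backwards. As the level changes, the isobutyl member's reaction energy shifts by +0.4 kcal/mol, the 2-pyridyl member's by -2.0 kcal/mol; the difference reads +0.6 kcal/mol at B3LYP-D3(BJ)/def2-SVP and -1.8 kcal/mol at ωB97M-V/def2-TZVP and so changes by 2.4 kcal/mol. The count for this class covers 310 pairs built from 234 reactions: the median shift of a reaction energy is 0.3 kcal/mol in size, the median change of a difference 0.3 kcal/mol; eight in ten differences change by 0.8 kcal/mol or less; a lower member can be named at B3LYP-D3(BJ)/def2-SVP in 83 pairs: at ωB97M-V/def2-TZVP the same member is lower in 56, the other in none, and the call is too close in 27; this pair was itself counted. For one more pair from the class, the difference at B3LYP-D3(BJ)/def2-SVP is kept as the estimate at ωB97M-V/def2-TZVP, with 0.8 kcal/mol either way covering eight cases out of ten; in 56 of the 83 ranked pairs the lower member stays the same; here the difference is no steadier than a single reaction energy, whose median shift is 0.3 kcal/mol against 0.3 kcal/mol; whether either level is right in itself, these counts do not say. In this pair the difference changes by 2.4 kcal/mol, outside the rule's 0.8 kcal/mol; the call is too close at B3LYP-D3(BJ)/def2-SVP; at ωB97M-V/def2-TZVP the lower reaction energy belongs to the 2-pyridyl member.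

How often such an estimate holds was counted on some computed cases of the class; for further cases it may hold less often.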